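At the saddle point of this step, which azide nitrogen stands closer to its alkyne carbon?

The step as drawn is `O[C@]1([C@H]2C[C@@]3(C)[C@@H]4C([C@H](OC[C@H]3C(=O)O2)O[C@@]41[C:2]#[CH:5])=O)C.c1cc(ccc1OC)[N:4]=[N+:8]=[N-:9]>>C1(=O)[C@H]2[C@@]3([C@@H]4C([C@H](OC2)O[C@]4([c:2]2[cH:5][n:4]([n:8][n:9]2)-c2ccc(OC)cc2)[C@](C)([C@H](O1)C3)O)=O)C`.

In kind, the step is a cycloaddition of an azide to a terminal alkyne that gives the 1,4-triazole.

Which bonds have to change? In the substrate, C2 and C5 are the two carbons of the triple bond, and C5 carries the terminal hydrogen. In the anisyl azide, N4 bears the aromatic ring, N8 is the central nitrogen with the formal positive charge, and N9 is the outer nitrogen with the formal negative charge. The new bonds are C5-N4 and C2-N9, and they close the triazole ring. The drawing shows no bond that breaks.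

Which groups sit beside the reacting atoms? C2 is joined to a quaternary ring carbon that also carries a ring oxygen, and the next ring carbon bears a methyl group and a hydroxyl group. C5 has only its hydrogen. The aromatic ring on N4 carries a methoxy group in the para position.

Do these unlike surroundings leave the two new bonds at equal distances in the saddle point? Behind the energies and geometries stands OrbMol v2 (a neural network potential). The potential mimics ωB97M-V/def2-TZVPD. Energies and geometries both include a correction from a small network trained on related steps at the potential's target DFT level.

C5-N4 at the saddle, 2.10 Å, is shorter than C2-N9, 2.21 Å.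

The same structure can also be read through its bonding: GFN2-xTB gave charges and Wiberg bond orders. The two new bonds show a C5-N4 bond order of 0.26 in the transition structure and a C2-N9 bond order of 0.25. The alkyne carbons share a C5-C2 bond order of 2.58, and the azide chain has an N4-N8 bond order of 1.45 and an N8-N9 bond order of 2.09.

How high is the climb, then? For the energies, the measure is gas-phase electronic energy, from the separate molecules.

The computation yields an activation barrier of 19.9 kcal/mol. The barrier is that of a single starting conformer.

And what of the finished ring? It has C5-N4 measuring 1.35 Å at the product end and a C2-N9 distance of 1.36 Å at the product end of the path.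

Where does the step finish in energy? The two sides differ by an energy change of -76.5 kcal/mol between the isolated, relaxed molecules of the two sides. The drawing leaves out a hydrogen bond from a hydroxyl hydrogen to N9, present at the end.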